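Note to self on this step, so I can rebuild it later. Start from the drawing: `C[C:6]([O:4][C@H:1](Oc1ccccc1)[CH:3]=[CH2:5])=[CH2:8]>>C[C:6](=[O:4])[CH2:8][CH2:5]/[CH:3]=[CH:1]\Oc1ccccc1`. C1 carries two oxygens, O4 and the phenoxy oxygen, and it is joined to C3, the inner carbon of a vinyl group that ends in C5. O4 leads on to C6, which bears a methyl group and the methylene end C8. Reading across the arrow, C8-C5 is the new bond and O4-C1 breaks. C6-O4 rises to a double bond and C1-C3 rises to a double bond. C8-C6 drops to a single bond and C3-C5 drops to a single bond. As drawn, from left to right, this step is a Claisen-type [3,3]-sigmatropic rearrangement of an allyl vinyl or allyl aryl ether, sulfide or amine. At the transition state the reacting atoms form a ring of six atoms, in a chair.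

What would one guess from the structures alone? The forecaster reasoned that the methyl group on C6 should ease the developing carbonyl at C6 and O4 and lower the barrier a little. It reasoned that the phenoxy group on C1 should matter more. A lone pair on that oxygen should stabilise the partial positive charge building at C1 and speed up the cleavage. The forecaster expected a barrier clearly below that of the unsubstituted allyl vinyl ether. For the reaction energy, the forecaster reasoned that trading a carbon-carbon pi bond and a carbon-oxygen single bond for a carbon-oxygen double bond and a carbon-carbon single bond should pay strongly. It expected the acetal-like stabilisation at C1 to be lost, while the ketone and the enol ether conjugated with the phenoxy oxygen should be gains. The forecaster thought the cis geometry at C1-C3 should cost only mildly. The forecaster concluded that the step should run strongly downhill.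

Now the numbers. For what comes next, unless something else is named, barriers are counted from the reactant at its lowest located minimum and given in electronic energy, in the gas phase, at ωB97M-V/def2-TZVP//B3LYP-D3(BJ)/def2-SVP. The calculation gives a barrier of 31.1 kcal/mol at ωB97M-V/def2-TZVP//B3LYP-D3(BJ)/def2-SVP in the gas phase, in electronic energy, above the reactant at its lowest located minimum. On the height of the climb, the blind forecast of 25.0 kcal/mol for the barrier in electronic energy above the reactant at its lowest located minimum at ωB97M-V/def2-TZVP//B3LYP-D3(BJ)/def2-SVP in the gas phase came out 6.1 kcal/mol too low.

Where does the count start? The path has a reactant end of its own, and the same saddle point also carries a barrier of 29.3 kcal/mol at ωB97M-V/def2-TZVP//B3LYP-D3(BJ)/def2-SVP in the gas phase, in electronic energy, above the minimum at the reactant end of the path.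

Next, the level, with the structures left alone. With the saddle point and the minima on both sides kept as optimised at B3LYP-D3(BJ)/def2-SVP, the barrier in electronic energy above the reactant at its lowest located minimum in the gas phase comes to 23.0 kcal/mol at B3LYP-D3(BJ)/def2-SVP, 23.1 kcal/mol at B3LYP-D3(BJ)/def2-TZVP, 29.3 kcal/mol at ωB97X-D/6-311+G(d,p), 30.3 kcal/mol at ωB97X-D/def2-SVP and 31.1 kcal/mol at ωB97M-V/def2-TZVP. Against the geometry's own level, going from B3LYP-D3(BJ)/def2-SVP to B3LYP-D3(BJ)/def2-TZVP//B3LYP-D3(BJ)/def2-SVP, in electronic energy in the gas phase, moves the barrier, counted from the reactant at its lowest located minimum, by 0.1 kcal/mol: the two values count as about the same. Next in line, going from B3LYP-D3(BJ)/def2-SVP to ωB97X-D/def2-SVP//B3LYP-D3(BJ)/def2-SVP, in electronic energy in the gas phase, raises the barrier, counted from the reactant at its lowest located minimum, by 7.3 kcal/mol. The third comparison: going from B3LYP-D3(BJ)/def2-SVP to ωB97X-D/6-311+G(d,p)//B3LYP-D3(BJ)/def2-SVP, in electronic energy in the gas phase, raises the barrier, counted from the reactant at its lowest located minimum, by 6.3 kcal/mol.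

Where the step leads is the ketone with its enol ether. The step has a reaction energy of -18.5 kcal/mol at ωB97M-V/def2-TZVP//B3LYP-D3(BJ)/def2-SVP in the gas phase, in electronic energy, between the reactant and the product, each at its lowest located minimum. The path has a reaction energy of -20.3 kcal/mol at ωB97M-V/def2-TZVP//B3LYP-D3(BJ)/def2-SVP in the gas phase, in electronic energy, between the minima at the two ends of the path. The geometry's own level gives a reaction energy of -20.8 kcal/mol at B3LYP-D3(BJ)/def2-SVP in the gas phase, in electronic energy, between the minima at the two ends of the path. The blind forecast of -19.0 kcal/mol for the reaction energy in electronic energy between the reactant and the product, each at its lowest located minimum at ωB97M-V/def2-TZVP//B3LYP-D3(BJ)/def2-SVP in the gas phase came out 0.5 kcal/mol too low, which counts as a hit.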